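Look at the chain with me, the way somebody without a computer had to. The forecaster thought at once of a ring closure in which six electrons move around a loop. That was its opening idea on seeing `Oc1ccc(/[CH:5]=[CH:3]/[CH:8]=[CH:7]\[CH:2]=[CH2:4])cc1` beside `Oc1ccc([C@H:5]2[CH2:4][CH:2]=[CH:7][CH:8]=[CH:3]2)cc1`.

What do the drawings themselves tell you? The open compound is a chain of six carbons with three double bonds, and one end, C5, carries the hydroxyphenyl group. The other end, C4, is a plain methylene. In the product C4 and C5 are joined, so a six-membered ring has closed. C4-C5 forms. C4-C2 drops to a single bond, and so does C3-C5. C7-C8 drops to a single bond as well. C2-C7 rises to a double bond, and C8-C3 rises to a double bond. The middle double bond of the chain is drawn with its two chain ends on the same side.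

How did the reasoning go from there? The forecaster reasoned that this middle geometry would bring the two ends toward each other. It reasoned that the new bond and the shifting double bonds would move in one motion. On the barrier, the forecaster assumed a reference value for the bare chain. It thought that the aryl group would steady the open compound somewhat, and that it might also feed weakly into the closing loop. The net effect expected was a barrier somewhat below that of the bare chain.

And the distance between the ends? The forecaster pictured the new bond as still long at the top of the path, since it thought that the bond would exist only in part there. It argued that the aryl group would want to keep its link to the open chain, and that this should push the saddle point slightly toward the open side. With the reorganisation of the bonds expected to be about midway, the forecaster judged the transition state to be central.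

Now you turn to the calculation, geometry before energy. What does the path look like as a whole? Here the path has a single stage, and the saddle point carries a single imaginary frequency of 483i cm-1. How far apart are the two ends at that point? The optimised saddle point has C4-C5 measuring 2.28 Å at the transition state, and for scale you can set beside it C4-C5 measuring 1.54 Å at the product end of the path. About that distance, the blind forecast of 2.16 Å for C4-C5 at the transition state came out 0.12 Å too short, which counts as a hit.

Next you need an energy, and with it a convention: energies are given in electronic energy at ωB97M-V/def2-TZVP//B3LYP-D3(BJ)/def2-SVP in the gas phase, unless something else is named, and a barrier is counted from the reactant at its lowest located minimum. How do the other functionals place this climb? One of them yields a barrier of 27.3 kcal/mol in electronic energy above the reactant at its lowest located minimum at PBE0-D3(BJ)/def2-TZVP//B3LYP-D3(BJ)/def2-SVP in the gas phase. Another puts it at a barrier of 30.0 kcal/mol in electronic energy above the reactant at its lowest located minimum at ωB97X-D/def2-TZVP//B3LYP-D3(BJ)/def2-SVP in the gas phase. Does a surrounding medium matter? You can check with one continuum: going from the gas phase to a conductor-like polarizable continuum model of acetonitrile at B3LYP-D3(BJ)/def2-SVP, in electronic energy, moves the barrier, counted from the reactant at its lowest located minimum, by 0.7 kcal/mol, which counts as about the same. On the far side of the saddle point, the closed ring comes with a reaction energy of -15.3 kcal/mol in electronic energy between the separate, relaxed molecules of the two sides at ωB97M-V/def2-TZVP//B3LYP-D3(BJ)/def2-SVP in the gas phase. The number to compare is a barrier of 29.4 kcal/mol in electronic energy above the reactant at its lowest located minimum at ωB97M-V/def2-TZVP//B3LYP-D3(BJ)/def2-SVP in the gas phase. The blind forecast of 27.5 kcal/mol for the barrier in electronic energy above the reactant at its lowest located minimum at ωB97M-V/def2-TZVP//B3LYP-D3(BJ)/def2-SVP in the gas phase came out 1.9 kcal/mol too low, which counts as a hit.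

What remains is the look of the saddle point, and for that you count bonds. A word on the bookkeeping: the charges are IAO charges and the bond orders are of Wiberg's kind, in the IAO basis, at B3LYP-D3(BJ)/def2-SVP. The bond between the two ends appears as C4-C5 with a bond order of 0.40 at the transition state. The bonds that are double in the open chain show up as C4-C2 with a bond order of 1.46, C7-C8 with a bond order of 1.39 and C3-C5 with a bond order of 1.37. Their neighbours in the loop are C2-C7 with a bond order of 1.45 and C8-C3 with a bond order of 1.48. Do the end carbons change their charge on the way? For the methylene end the calculation has -0.28 e on C4 at the reactant end of the path and -0.27 e on C4 at the transition state. The aryl-bearing end has -0.12 e on C5 at the reactant end of the path and -0.12 e on C5 at the transition state. How far along is the closing bond on its own scale? In the bond orders, C4-C5 stands at 39% of its change in bond order. Where on the path the saddle point lies is then settled: the blind forecast that the transition state would be central does not hold: the transition state is early.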